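In `CCC[C@H:3]([CH3:7])[O:6][C:9](C)=[O:2]>>CCC[CH:3]=[CH2:7].C[C:9](=[O:6])[OH:2]`, look at what sits on the reacting atoms: C3 carries a propyl chain, one hydrogen and the ester oxygen O6, and its neighbour C7 is a methyl carbon that holds H7. As drawn, from left to right, this step is an ester pyrolysis (syn elimination of an acid from a carboxylic or carbonic ester). What is the molecule on the left? It is the acetate ester of a pentanol, with C3 as a stereocentre as drawn. And on the right? You have two molecules, a pentene and acetic acid. Which bonds change at the hydrogen? H7 passes from C7 to O2: H7-C7 breaks and H7-O2 forms. What happens at the ester oxygen? C3-O6 breaks, which parts the alkene from the acid. C7-C3 rises to a double bond, the one in the pentene. In the acid, O6-C9 rises to a double bond and C9-O2 drops to a single bond. O2, the carbonyl oxygen of your ester, is now the hydroxyl oxygen, and O6 is the carbonyl oxygen. A reaction energy is the difference between the separate, relaxed molecules of the two sides; the two levels differ in how the energy is computed, not in the structures: the geometries are those of B3LYP-D3(BJ)/def2-SVP; the comparison is of electronic energies in the gas phase. At B3LYP-D3(BJ)/def2-SVP this step's reaction energy is 23.7 kcal/mol; at B3LYP-D3(BJ)/def2-TZVP it is 18.1 kcal/mol; that is a shift of -5.6 kcal/mol. In this class, with 220 steps counted, the median shift is -5.3 kcal/mol, with eight of ten between -6.3 kcal/mol and -4.7 kcal/mol; this step is among those counted and lies inside that span. On a further step of the class, the reaction energy at B3LYP-D3(BJ)/def2-TZVP is estimated as the one at B3LYP-D3(BJ)/def2-SVP less 5.3 kcal/mol; 1.0 kcal/mol is the margin, that span's farthest reach from its median; what the margin covers is the shift's spread among the counted steps, not the error of either level. Applied to this step, the rule turns 23.7 kcal/mol into 18.4 kcal/mol (less 5.3 kcal/mol), where B3LYP-D3(BJ)/def2-TZVP gives 18.1 kcal/mol, 0.3 kcal/mol away, inside the margin.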